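`[H]/[O+:8]=[C-:3]/[CH:1](O)[C:2](=C)N`

A hydroxyl group on C1, an amino group on C2 and a charged carbon-oxygen unit at C3: those are the groups on or next to the reacting atoms in `[H]/[O+:8]=[C-:3]/[CH:1](O)[C:2](=C)N>>C=[C:2](N)/[C:3]([OH:8])=[CH:1]\O`. The steps classed with this one are steps that start from one molecule, taken from a public data set and computed anew; they share one pattern of bonds with it: a carbon-carbon bond forms, a carbon-carbon bond breaks, a carbon-carbon single bond becomes a double bond and a carbon-oxygen double bond becomes a single bond. For the class it counts which bonds change and which of them share an atom, nothing else in the molecule; no member has more than 10 non-hydrogen atoms. The reactant is an open chain of four carbons, running C3, C1, C2 and a methylene end. C3 stands at one end of the chain and has no hydrogen: its neighbours are C1 and O8, and it carries a formal negative charge as drawn. O8 is double bonded to C3 and carries a hydrogen and a formal positive charge. C1 lies between C3 and C2 and bears one hydrogen and the hydroxyl group. C2 bears the amino group and is double bonded to the methylene end. In the step C2 changes its partner from C1 to C3: C3-C2 forms and C2-C1 breaks. C3-O8 drops to a single bond, and C3-C1 rises to a double bond. At the saddle point C1, C2 and C3 form a three-membered ring, and O8 lies outside it. The product carries no formal charges: C3 now bears a hydroxyl group and C2, and C1 bears a hydroxyl group and a hydrogen. Measured from the minimum at the reactant end of the path, the two barriers share one level, B3LYP-D3(BJ)/def2-SVP in the gas phase, which also gave geometries and harmonic frequencies; in this class one molecule passes through the saddle point. Vibrations keep half a quantum each even at absolute zero: the zero-point energy; its change on the way to the saddle point goes into the barrier. This step has an electronic barrier of 22.1 kcal/mol; with zero-point energy it stands at 20.9 kcal/mol: a correction of -1.2 kcal/mol. In the 46 steps counted for this class the median correction is -1.1 kcal/mol, four in five from -1.9 kcal/mol to -0.7 kcal/mol; this step's correction lies inside that range. Taking 1.1 kcal/mol off the electronic barrier of each of these steps gave the one with zero-point energy to within 0.8 kcal/mol in at least four cases in five: the margin to keep. The rule's answer for this step is 21.0 kcal/mol, the calculated barrier 20.9 kcal/mol; they part by 0.1 kcal/mol: inside the margin.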